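`Br/[CH:1]=[CH:2]/[CH:9]=[CH2:5].COC(=O)[C:7](CO)=[CH2:8]`

What does it do to this cycloaddition if the hydroxymethyl group on C7 is swapped for fluorine?

Let us begin with the drawing, `Br/[CH:1]=[CH:2]/[CH:9]=[CH2:5].COC(=O)[C:7](CO)=[CH2:8]>>COC(=O)[C@@:7]1(CO)[C@@H:1](Br)[CH:2]=[CH:9][CH2:5][CH2:8]1`. The diene `Br/[CH:1]=[CH:2]/[CH:9]=[CH2:5]` carries a bromine on C1, and its other end, C5, is a bare methylene end. The dienophile `COC(=O)[C:7](CO)=[CH2:8]` has a bare methylene end at C8, while C7 carries the ester group and the hydroxymethyl group. In the fluoro partner `COC(=O)[C:7](F)=[CH2:8]` the ester group stays and fluorine stands on C7. The group that varies therefore sits directly on an atom that gains a bond. C5-C8 and C1-C7 form, and a ring of six closes from C1, C2, C9, C5, C8 and C7, as in `COC(=O)[C@:7]1(CO)[CH2:8][CH2:5][CH:9]=[CH:2][C@@H:1]1Br`. C2-C1 and C5-C9 drop to single bonds, C8-C7 drops to a single bond too, and C9-C2 gains double-bond character.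

What might one expect from these structures? The forecaster reasoned that fluorine would help C7 as that carbon became pyramidal. It reasoned that fluorine would also keep the dienophile short of electrons. It thought the hydroxymethyl group would dull the dienophile by mild donation and would brush against the bromine on C1. The forecaster concluded that the fluoro member would have the lower barrier and it judged the size of the gap as well.

Unless something else is named, an energy here is an electronic energy at ωB97M-V/def2-TZVP on geometries from B3LYP-D3(BJ)/def2-SVP in the gas phase and a barrier is counted from the separated molecules. As to the ranking of the two members, the blind forecast that the fluoro member would have the lower barrier does not hold: the barrier in electronic energy above the separated molecules at ωB97M-V/def2-TZVP//B3LYP-D3(BJ)/def2-SVP in the gas phase for the hydroxymethyl member, 17.4 kcal/mol, is lower than that for the fluoro member, 18.5 kcal/mol. The blind forecast of 2.5 kcal/mol for the gap by which the fluoro member would lie below the other, both barriers taken in electronic energy above the separated molecules at ωB97M-V/def2-TZVP//B3LYP-D3(BJ)/def2-SVP in the gas phase, came out 3.6 kcal/mol too large. In the calculation, the barrier in electronic energy above the separated molecules at ωB97M-V/def2-TZVP//B3LYP-D3(BJ)/def2-SVP in the gas phase of the hydroxymethyl member lies 1.1 kcal/mol below that of the fluoro member.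

Now let us look inside each transition state. For the questions that come next, bond orders are Wiberg bond orders in the IAO basis, at B3LYP-D3(BJ)/def2-SVP. The group that varies stands on C7. The bond to ask about is C1-C7, with C5-C8 as its partner. At the transition state of the fluoro member, C1-C7 is less advanced than C5-C8, and at the transition state of the hydroxymethyl member, C1-C7 is less advanced than C5-C8. How far has each bond come in the two members? The two members are about the same in the mean share of their change in bond order that the two forming bonds have made, the share of its change in bond order that C5-C8 has made and the share of its change in bond order that C1-C7 has made, all at the transition state. And where on the path do the two saddle points stand? The transition state is early in both members.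

How evenly do the two new bonds grow? The synchronicity at the transition state of the fluoro member, 0.63, is larger than that at the transition state of the hydroxymethyl member, 0.56.

Where does the step end? The reaction energy in electronic energy between the separate, relaxed molecules of the two sides at ωB97M-V/def2-TZVP//B3LYP-D3(BJ)/def2-SVP in the gas phase for the hydroxymethyl member, -48.0 kcal/mol, is higher than that for the fluoro member, -49.7 kcal/mol.

For a last look at the two members, the barrier in electronic energy above the separated molecules at B3LYP-D3(BJ)/def2-SVP in the gas phase for the hydroxymethyl member, 7.8 kcal/mol, is lower than that for the fluoro member, 10.3 kcal/mol.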